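Question: in `[H]/[N:8]=[O+:9]/[N:3]=[C:6](/[O-])[C:5](=O)O>>O=[C:5](O)[NH:8][O:9][N:3]=[C:6]=O`, of the carbon-carbon bond between the carboxylic acid group and the carbon bearing the oxide oxygen, and the new bond from the acid carbon to the terminal nitrogen bearing hydrogen, which has come furthest at the transition state?

Answer: the reactant `[H]/[N:8]=[O+:9]/[N:3]=[C:6](/[O-])[C:5](=O)O` is an open chain from that terminal nitrogen through a positively charged oxygen and a second nitrogen to the carbon carrying the acid group. In the product `O=[C:5](O)[NH:8][O:9][N:3]=[C:6]=O` the acid group sits on nitrogen and an isocyanate group ends the chain. N8-C5 forms, C5-C6 breaks.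

Bond by bond, the Wiberg order (IAO basis, at B3LYP-D3(BJ)/def2-SVP) at the reactant end of the path, then at the transition state, then at the product end: N8-C5 0.02, 0.39, 1.05; C5-C6 0.85, 0.41, 0.00; N3-C6 1.11, 1.44, 1.81; N8-O9 1.38, 1.14, 1.03; O9-N3 1.29, 1.15, 0.91.

C5 is the carbon of the carboxylic acid group, C6 its neighbour carrying the oxide oxygen, and N8 the nitrogen bearing hydrogen at the other end of the chain; of the bonds that form or break, C5-C6, which breaks, has come furthest at the transition state, 52% of its change in bond order, and N8-C5, which forms, least, 35%.

Over the bonds that form or break (N8-C5 and C5-C6), and not over those that only change their order, the synchronicity at the transition state comes to 0.81; at 1 all of them would have gone through the same share of their change in bond order.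

In e, and once more in the order reactant end of the path, transition state, product end, the labelled atoms bear these IAO charges, at B3LYP-D3(BJ)/def2-SVP: C6 0.34, 0.38, 0.55; C5 0.48, 0.47, 0.58; N8 -0.25, -0.29, -0.18; O9 0.13, 0.00, -0.15; N3 -0.13, -0.12, -0.25.

O9 is the chain oxygen drawn with the positive formal charge, placed between the nitrogens N8 and N3, and on the way to the transition state O9 has become more negative by 0.13 e: the largest such shift among the labelled atoms.

Most of the shift in charge on the labelled atoms comes after the transition state.

The Wiberg orders of an atom's own changing bonds, summed at the reactant end of the path, then at the transition state, then at the product end: O9 (N8-O9 and O9-N3): 2.67, 2.29, 1.94, with a value at the transition state that is neither its lowest nor its highest by as much as 0.10.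

For the passage of the acid group from C6 to N8 through the ring of five reacting atoms, the calculation gives a barrier of 17.3 kcal/mol in electronic energy above the minimum at the reactant end of the path at ωB97M-V/def2-TZVP//B3LYP-D3(BJ)/def2-SVP in the gas phase.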